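`C[C:1](O)=[O:6].C=[C:8]=[CH:2]C`

Two bonds have to be made: C1-C8 forms and O6-C2 forms. Along with that, C1-O6 drops to a single bond, and C2-C8 drops to a single bond. Nothing is cleaved outright.

Who brings which atom? The acid `C[C:1](O)=[O:6]` brings the carbonyl carbon C1 and its doubly bonded oxygen O6. The allene `C=[C:8]=[CH:2]C` brings its central carbon C8 and the methyl-bearing end C2. The other double bond of the allene, from C8 to the methylene end, stays as drawn.

What comes of it? The product `C=[C:8]1[C:1](C)(O)[O:6][CH:2]1C` holds a ring of one oxygen and three carbons, with the methylene group still standing on C8 and with the hydroxyl and methyl groups of the acid still on C1.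

What does the saddle point look like? There the reacting atoms C1, O6, C2 and C8 form a ring of four atoms. This saddle point and the minima on both sides of it were optimised at B3LYP-D3(BJ)/def2-SVP; every other level enters as a single point on those structures.

How high is the barrier, and how does the number depend on the level that is named with it? A convention comes before any energy: what follows is electronic energy at B3LYP-D3(BJ)/def2-SVP in the gas phase wherever nothing else is named, with each barrier counted from the separated molecules.

For this addition, the barrier in electronic energy above the separated molecules in the gas phase, always with the saddle point and the minima on both sides as optimised at B3LYP-D3(BJ)/def2-SVP, comes to 57.6 kcal/mol at B3LYP-D3(BJ)/def2-SVP, 64.0 kcal/mol at B3LYP/def2-SVP, 62.7 kcal/mol at M06-2X/def2-TZVP and 60.4 kcal/mol at ωB97M-V/def2-TZVP.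

What does the dispersion term do within the pair that shares one basis set? According to the calculation, at B3LYP-D3(BJ)/def2-SVP, in electronic energy, the D3(BJ) dispersion term lowers the barrier, counted from the separated molecules, by 6.4 kcal/mol.

Next come the two levels with the other basis set, each held against the level of the geometry. For one of them, in electronic energy in the gas phase, the change from B3LYP-D3(BJ)/def2-SVP to M06-2X/def2-TZVP//B3LYP-D3(BJ)/def2-SVP raises the barrier, counted from the separated molecules, by 5.1 kcal/mol.

For the remaining one, in electronic energy in the gas phase, the change from B3LYP-D3(BJ)/def2-SVP to ωB97M-V/def2-TZVP//B3LYP-D3(BJ)/def2-SVP raises the barrier, counted from the separated molecules, by 2.8 kcal/mol.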